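Start with the groups at the reacting atoms in this drawing: `Fc1ccc(-c2ccc[n:6]c2)cc1.C[C:8](=[O:5])[O:7][OH:4]>>Fc1ccc(-c2ccc[n+:6]([O-:4])c2)cc1.C[C:8]([OH:5])=[O:7]`. The step drawn here, read from left to right, is an oxidation of a pyridine at nitrogen to its N-oxide by a peracid. The pyridine is `Fc1ccc(-c2ccc[n:6]c2)cc1`. Its nitrogen, N6, stands in a six-membered ring and is bonded to two ring carbons, each bearing one hydrogen, and to nothing else. One of those two carbons is bonded in turn to the ring carbon that holds the fluorophenyl group, which places that group meta to N6, with the fluorine para to the bond joining the two rings. The peracid is `C[C:8](=[O:5])[O:7][OH:4]`. Its carbon C8 bears a methyl group, a double bond to O5 and a single bond to O7. O7 is joined to O4 by the peroxide bond, and O4 bears the hydrogen H4. Two bonds form and two break. N6-O4 forms and O4-O7 breaks, which hands O4 from the peracid to the nitrogen. O4-H4 breaks and H4-O5 forms, which passes H4 from O4 to O5. At C8, the C8-O5 bond drops to a single bond and the O7-C8 bond rises to a double bond. The new features of the product `[O-:4][n+:6]1cccc(-c2ccc(F)cc2)c1` are its formal charges, plus on N6 and minus on O4. In `C[C:8](=[O:7])[OH:5]`, O5 bears the former H4 and O7 is the carbonyl oxygen. Barriers from the separated molecules, in electronic energy, in the gas phase, on geometries optimised at B3LYP-D3(BJ)/def2-SVP. +1.4 kcal/mol: by so much this step's barrier moves from B3LYP-D3(BJ)/def2-SVP, 12.1 kcal/mol, to B3LYP-D3(BJ)/def2-TZVP, 13.5 kcal/mol. The moves of 58 steps computed alike in its class have the median +1.5 kcal/mol; between +1.1 kcal/mol and +3.0 kcal/mol fall eight of ten moves: this step lies inside that span. Take what B3LYP-D3(BJ)/def2-SVP gives for the barrier of a next step computed alike, add the class's median, and the result estimates the B3LYP-D3(BJ)/def2-TZVP barrier within an allowance of 1.5 kcal/mol: the sum lay that near in eight of ten or more of the steps counted. Before anything is added, this step's two barriers stand 1.4 kcal/mol apart; once the median is added the distance is 0.1 kcal/mol (the sum: 13.6 kcal/mol): within the allowance. This step is itself among the 58 steps counted.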